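`COC(=O)C[N+:1](=[CH2:3])[O-:4].C[Se][CH:6]=[CH2:5]`

What does replacing the methoxy group on C6 of the alkene by a methylseleno group do to the exo cycloaddition with the nitrone, at the barrier and at the transition state?

As drawn, the reaction of the methylseleno member is `COC(=O)C[N+:1](=[CH2:3])[O-:4].C[Se][CH:6]=[CH2:5]>>COC(=O)C[N:1]1[CH2:3][C@H:6]([Se]C)[CH2:5][O:4]1`, and the methoxy member takes the alkene `[CH2:5]=[CH:6]OC` in place of `[CH2:5]=[CH:6][Se]C`. The nitrone is the same in both members: C3 is its methylene end, and the ester group hangs on the methylene attached to N1. The varied group sits on C6, an atom that gains a bond, and C5 is the unsubstituted end of the alkene. Two bonds form, C3-C6 and O4-C5, and C3, N1, O4, C5 and C6 end up in a ring of five atoms.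

The forecaster reasoned that the lone pair of selenium should lift the highest occupied orbital of the alkene above that of the methoxy alkene. That orbital would then stand closer to the lowest empty orbital of the nitrone, and charge transfer should be stronger. The forecaster expected the methylseleno member to have the lower barrier, and it guessed a figure for the gap.

What follows is electronic energy at ωB97M-V/def2-TZVP on geometries from B3LYP-D3(BJ)/def2-SVP in the gas phase, with each barrier counted from the separated molecules, wherever nothing else is named. On the direction of the effect in the calculation, the blind forecast that the methylseleno member would have the lower barrier holds: the barrier in electronic energy above the separated molecules at ωB97M-V/def2-TZVP//B3LYP-D3(BJ)/def2-SVP in the gas phase for the methoxy member, 17.9 kcal/mol, is higher than that for the methylseleno member, 13.5 kcal/mol. Computed as a difference, the barrier in electronic energy above the separated molecules at ωB97M-V/def2-TZVP//B3LYP-D3(BJ)/def2-SVP in the gas phase of the methylseleno member lies 4.4 kcal/mol below that of the methoxy member. The blind forecast of 1.5 kcal/mol for the gap by which the methylseleno member would lie below the other, both barriers taken in electronic energy above the separated molecules at ωB97M-V/def2-TZVP//B3LYP-D3(BJ)/def2-SVP in the gas phase, came out 2.9 kcal/mol too small.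

The next question concerns the bond that forms on C6, the atom that carries the varied group. The charges are IAO charges and the bond orders are of Wiberg's kind, in the IAO basis, at B3LYP-D3(BJ)/def2-SVP. In the optimised structures, C3-C6 at the transition state of the methoxy member, 2.11 Å, is shorter than that bond at the transition state of the methylseleno member, 2.18 Å. Turning to O4-C5 and to the atoms of the nitrone, the two members are about the same in the O4-C5 distance, the charge on C3 and the charge on O4, all at the transition state. On C6 itself, the charge on C6 at the transition state of the methoxy member, 0.03 e, is more positive than that at the transition state of the methylseleno member, -0.30 e.

For the place along the path, the transition state of the methylseleno member is early, while the transition state of the methoxy member is central. Within the methylseleno member, at the transition state of the methylseleno member, C3-C6 and O4-C5 are about equally far along. At the end of the step, the reaction energy in electronic energy between the separate, relaxed molecules of the two sides at ωB97M-V/def2-TZVP//B3LYP-D3(BJ)/def2-SVP in the gas phase for the methoxy member, -32.9 kcal/mol, is higher than that for the methylseleno member, -35.2 kcal/mol.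

Then comes C5, the alkene end that bonds to O4, where the charge on C5 at the transition state of the methylseleno member, -0.22 e, is more positive than that at the transition state of the methoxy member, -0.27 e. Does the charge on C5 at the transition state go along with the barrier here?

In this pair the lower barrier in electronic energy above the separated molecules at ωB97M-V/def2-TZVP//B3LYP-D3(BJ)/def2-SVP in the gas phase goes with the less negative charge on C5 at the transition state.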